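Notes to self on the hydrogen shift in `Nc1ncc[cH:3][n:2]1`. Start with the drawing. The ring has six atoms, two of them nitrogens, and the carbon between those two nitrogens bears an amino group. N2 is one of the ring nitrogens, so it sits next to that amino-bearing carbon on one side and next to C3 on the other. C3 is a ring carbon that carries H3 and nothing else outside the ring. With labels the reactant is `Nc1ncc[cH:3][n:2]1` and the product is `Nc1ncc[c-:3][nH+:2]1`.

Two bonds change. C3-H3 breaks. N2-H3 forms. N2 and C3 are direct neighbours, so the reacting atoms C3, N2 and H3 make a ring of three atoms at the transition state. In the product as drawn, C3 has a formal negative charge and N2, now bearing the former H3, a formal positive one.

What would one expect from the drawing alone? The forecaster reasoned that a charge-separated product should lie high above a stable starting ring, so that the barrier should be high too. It thought the three-atom arrangement would cost a lot, and it expected the amino group to help N2 somewhat while doing nothing for the bond to carbon. The forecaster argued that a product so high in energy should pull the transition state toward the product side, which it called late. It reasoned that H3 could bond to N2 only once it had moved away from C3, so that C3-H3 should change ahead of N2-H3. The forecaster pictured no stable species between the two ends, and it expected one passage in a single stage.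

Conventions, so I can read the numbers again afterwards: what follows is electronic energy at B3LYP-D3(BJ)/def2-SVP in the gas phase wherever nothing else is named, with each barrier counted from the minimum at the reactant end of the path. Also, the charges are IAO charges and the bond orders are of Wiberg's kind, in the IAO basis.

Now walk the path from the reactant end. The thing to look at near the start of the stretch is where H3 stands relative to its two possible partners. In the calculation, 5% into the stretch of the path in which the bonds change, the electronic energy at B3LYP-D3(BJ)/def2-SVP in the gas phase stands at 57.1 kcal/mol above the minimum at the reactant end of the path; N2-H3 is 1.48 Å long (bond order 0.05), C3-H3 is 1.16 Å long (0.85).

Next question: where is the top, and how high? The calculation puts it like this: the transition state lies at 54% of the stretch of the path in which the bonds change. On the position, the blind forecast that the transition state would be late does not hold: judged by how far the bond changes have come, the transition state is central. The climb to that point comes out of the calculation as an 88.4 kcal/mol barrier in electronic energy above the minimum at the reactant end of the path at B3LYP-D3(BJ)/def2-SVP in the gas phase. A second functional on the same geometries gives an 88.3 kcal/mol barrier in electronic energy above the minimum at the reactant end of the path at ωB97M-V/def2-TZVP//B3LYP-D3(BJ)/def2-SVP in the gas phase. On the height, the blind forecast of 78.0 kcal/mol for the barrier in electronic energy above the minimum at the reactant end of the path at B3LYP-D3(BJ)/def2-SVP in the gas phase came out 10.4 kcal/mol too low.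

Then the sequence of the two bonds, which I leave to the calculation. It finds that C3-H3 is half changed at 47% of the stretch of the path in which the bonds change, and that N2-H3 is half changed at 52% of that stretch. On the sequence: the blind forecast that C3-H3 would change before N2-H3 along the path stays open: the calculation does not settle it. On the shape of the passage: the forecast that the path would run in one stage holds: along the path the bonds change in one stage.

What remains is the product end of the stretch, where the same two distances to H3 are worth checking again, along with the energy that is still there. The calculation shows that 92% into the stretch of the path in which the bonds change, the electronic energy at B3LYP-D3(BJ)/def2-SVP in the gas phase stands at 72.6 kcal/mol above the minimum at the reactant end of the path; N2-H3 is 1.04 Å long (bond order 0.79), C3-H3 is 1.62 Å long (0.06).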